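I start with what is drawn. In `COC(=O)[C:5](C#N)=[N+:9]=[N-:7]` the carbon C5 carries an ester group and a cyano group and is joined to N9, which is joined to the terminal N7. In `N#C[CH:6]=[CH2:8]` the carbon C6 carries a cyano group and C8 is a plain methylene end. Two bonds form: C5-C8 closes and N7-C6 closes. The product `COC(=O)[C@:5]1(C#N)[N:9]=[N:7][C@H:6](C#N)[CH2:8]1` is a five-membered ring.

Before any number, the expectation. The forecaster reasoned that the ester and cyano groups on C5 pull electron density out of the diazo unit. It reasoned that the alkene is short of electrons too, so the pair should be mismatched. Charge transfer in either direction was expected to be unfavourable, and the climb was expected to exceed that of an unsubstituted diazo compound. For the reaction energy the forecaster argued that two pi bonds are traded for two sigma bonds, so energy should be released. It thought that the stabilisation of the diazo compound by its two groups would be lost at the quaternary carbon and would trim that release.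

Now I need an energy, and I fix the convention: the level is ωB97M-V/def2-TZVP//B3LYP-D3(BJ)/def2-SVP in the gas phase and the energies are given in electronic energy, unless something else is named; a barrier is counted from the separated molecules. For this saddle point, with its ring of five reacting atoms, the calculation finds a 20.1 kcal/mol barrier in electronic energy above the separated molecules at ωB97M-V/def2-TZVP//B3LYP-D3(BJ)/def2-SVP in the gas phase. The blind forecast of 22.0 kcal/mol for the barrier in electronic energy above the separated molecules at ωB97M-V/def2-TZVP//B3LYP-D3(BJ)/def2-SVP in the gas phase was 1.9 kcal/mol too high, which counts as a hit. Across the whole step I get a -23.2 kcal/mol reaction energy in electronic energy between the separate, relaxed molecules of the two sides at ωB97M-V/def2-TZVP//B3LYP-D3(BJ)/def2-SVP in the gas phase. On that energy, the blind forecast of -18.0 kcal/mol for the reaction energy in electronic energy between the separate, relaxed molecules of the two sides at ωB97M-V/def2-TZVP//B3LYP-D3(BJ)/def2-SVP in the gas phase was 5.2 kcal/mol too high.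

From where do I count? I move the starting point and keep the saddle point. It then stands as a 27.0 kcal/mol barrier in electronic energy above the complex of the two partners at ωB97M-V/def2-TZVP//B3LYP-D3(BJ)/def2-SVP in the gas phase. On the geometry's own level, counted from the complex of the two partners the barrier in electronic energy at B3LYP-D3(BJ)/def2-SVP in the gas phase is 9.7 kcal/mol higher than counted from the separated molecules. One caution: in a basis of this size each partner borrows the other's basis functions once the two are close, which lowers the complex and the transition state by a few kcal/mol against the separated molecules (basis-set superposition).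

Next I change the level and nothing else. Keeping the structures of the saddle point and of the minima on both sides as B3LYP-D3(BJ)/def2-SVP gave them, the barrier in electronic energy above the separated molecules in the gas phase is 14.4 kcal/mol at B3LYP-D3(BJ)/def2-SVP, 16.9 kcal/mol at M06-2X/6-31G(d), 16.8 kcal/mol at PBE0-D3(BJ)/def2-TZVP, 22.6 kcal/mol at ωB97X-D/def2-TZVP and 20.1 kcal/mol at ωB97M-V/def2-TZVP. I take the shifts one by one. Set against B3LYP-D3(BJ)/def2-SVP, M06-2X/6-31G(d)//B3LYP-D3(BJ)/def2-SVP raises the barrier, counted from the separated molecules, by 2.5 kcal/mol, both in electronic energy in the gas phase. Set against B3LYP-D3(BJ)/def2-SVP, PBE0-D3(BJ)/def2-TZVP//B3LYP-D3(BJ)/def2-SVP raises the barrier, counted from the separated molecules, by 2.4 kcal/mol, both in electronic energy in the gas phase. Set against B3LYP-D3(BJ)/def2-SVP, ωB97X-D/def2-TZVP//B3LYP-D3(BJ)/def2-SVP raises the barrier, counted from the separated molecules, by 8.2 kcal/mol, both in electronic energy in the gas phase.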